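Start with the drawing, `CC[S@:8](=O)COC.C[C:2](=[O:7])[O:9][OH:6]>>CC[S@:8](=O)(COC)=[O:6].C[C:2]([OH:7])=[O:9]`, and ask what sits at the reacting atoms. What does S8 carry in the sulfoxide `CC[S@](=O)COC`? It bears an ethyl group, a methoxymethyl group and one oxygen, drawn with a double bond. And the peracid `C[C:2](=[O:7])[O:9][OH:6]`? Here C2 bears a methyl group, a double bond to O7 and a single bond to O9; O9 is joined to O6, and O6 carries H6 at the end of the chain.

The step drawn here, read from left to right, is an oxidation of a sulfoxide to a sulfone by a peracid. The barrier is computed for the neutral sulfoxide and the neutral peracid in the gas phase, so it gives no rate, and this step alone does not show how a sulfoxide compares with its sulfide.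

Now you can go through the bonds. Which oxygen passes to sulfur? It is O6: S8-O6 forms and O6-O9 breaks. And where does H6 go? The O6-H6 bond breaks and H6-O7 forms. What happens at C2? You see C2-O7 drop to a single bond, and O9-C2 rises to a double bond. What is new in the products? You get a sulfone in which S8 bears two doubly bonded oxygens, O6 being the new one, and acetic acid in which O7 is the hydroxyl oxygen and O9 the carbonyl oxygen.

Counted from the separated molecules: electronic energies, gas phase, geometries from B3LYP-D3(BJ)/def2-SVP throughout. The barrier of this step: 20.1 kcal/mol at M06-2X/def2-TZVP; 16.8 kcal/mol at ωB97M-V/def2-TZVP; the move, -3.3 kcal/mol. Over 44 steps of the class, computed alike, that change has a median of -3.4 kcal/mol; its middle eight tenths run from -3.8 kcal/mol to -3.1 kcal/mol: this step lies inside that span. With the median of the class added, the barrier at M06-2X/def2-TZVP met the one at ωB97M-V/def2-TZVP within 0.4 kcal/mol in eight of ten or more of the counted steps; the same sum and allowance serve for a next step computed alike. If nothing is added, this step's barrier at M06-2X/def2-TZVP is 3.3 kcal/mol off the one at ωB97M-V/def2-TZVP; once the median is added the distance is 0.1 kcal/mol (the sum: 16.7 kcal/mol): within the allowance. This step is not among the 44 steps counted.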